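Let us start from the bonds that change, colleagues: `C/[CH:5]=[CH:7]\C[N:1]=[C:3]=N>>[H]/N=[C:3]1\[N:1]2C[CH:7]2[CH:5]1C`. As drawn, we have an open chain in which a methyl-capped alkene is tied through one methylene group to the nitrogen of a cumulated nitrogen-carbon-nitrogen unit. Two bonds form, C5-C3 and C7-N1, and the product is a bicycle, a three-membered ring sharing one edge with a four-membered ring that carries an exocyclic imine.

The IAO charges on the labelled atoms, at B3LYP-D3(BJ)/def2-SVP, in e, each at the reactant end of the path, at the transition state and at the product end: C5 -0.11, -0.14, -0.14; C7 -0.17, -0.02, -0.03; N1 -0.30, -0.36, -0.33; C3 0.33, 0.29, 0.27. C7 is the alkene carbon that sits next to the methylene group, and in the product it belongs to both rings; among the labelled atoms C7 has become more positive by 0.15 e on the way to the transition state, more than any other. Of the whole shift in charge on the labelled atoms the larger part lies before the transition state.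

Again reactant end, transition state, product end of the path: the Wiberg orders (IAO basis, at B3LYP-D3(BJ)/def2-SVP) of the bonds that change: C5-C3 0.00, 0.59, 0.96; C7-N1 0.02, 0.26, 0.91; C7-C5 1.92, 1.27, 0.99; N1-C3 1.97, 1.48, 1.00. C5-C3 joins the methyl-bearing alkene carbon to the central carbon of the cumulated unit and closes the four-membered ring, while C7-N1 closes the three-membered ring onto the chain nitrogen. In the calculation, of the bonds that form or break, C5-C3, which forms, has come furthest at the transition state, 61% of its change in bond order, and C7-N1, which forms, least, 28%. A synchronicity of 1 would mean that the bonds that form or break (C5-C3 and C7-N1) have all gone through the same share of their change in bond order at the transition state; it is 0.62, and the bonds that only change their order are not counted in it. At C7 two of the changing bonds meet, the alkene bond C7-C5 and the new bond to nitrogen. Reactant end of the path, transition state, product end: in that order, the sum of the Wiberg orders of the changing bonds that end at one atom: C7 (C7-N1 and C7-C5): 1.94, 1.53, 1.90, the transition state's the lowest of the three.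

For this ring closure across the alkene and the nitrogen-carbon double bond, with four reacting atoms in the ring at the transition state, the calculation gives a 56.9 kcal/mol barrier in electronic energy above the minimum at the reactant end of the path at ωB97M-V/def2-TZVP//B3LYP-D3(BJ)/def2-SVP in the gas phase.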